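How far along its path does the saddle point of this step lie, and does the step go with the others of its class?

Let us begin at the reactant end of the path, before any bond has started to change, and take the whole reaction as drawn: `C/[N:6]=[C:7](\c1ccncc1)[O:2][c:8]1ccccc1>>C[N:6]([C:7](c1ccncc1)=[O:2])[c:8]1ccccc1`.

The step drawn here, read from left to right, is a Chapman rearrangement.

Read the left-hand structure atom by atom. It is an aryl imidate, and it carries no formal charge. C7 has three neighbours: O2 by a single bond, N6 by a double bond, and a carbon of a pyridine ring. That ring is attached through the carbon para to its ring nitrogen, and it bears no other substituent. N6 has two neighbours, C7 and a methyl group. O2 stands between C7 and C8. C8 is a carbon of a phenyl ring, which also bears no other substituent, so the two ring carbons next to C8 carry hydrogen.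

Now read the right-hand structure in the same way. It is an amide, again with no formal charge. N6 has three carbon neighbours: the methyl carbon, C7 and C8. C7 holds O2 by a double bond and N6 by a single bond, and it keeps its pyridine ring. O2 has C7 as its sole neighbour.

Set the two structures side by side and the changes can be read off. The phenyl group has moved from O2 to N6, and C8 is its point of attachment at both ends. C8-N6 forms and C8-O2 breaks. In the same step, O2-C7 rises to a double bond and C7-N6 drops to a single bond. That makes one bond formed, one broken and two changed in order. The methyl group stays on N6 and the pyridine ring stays on C7 from one end of the path to the other.

What remains is the question you asked: how far the bond that forms and the bond that breaks have come when the path reaches its saddle point.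

A bond's progress is the share made of its change in Wiberg bond order from end to end of the path; the energies, electronic, in the gas phase, at B3LYP-D3(BJ)/def2-SVP, count from the minimum at the reactant end of the path.

The barrier comes to 40.6 kcal/mol, the reaction energy to -17.6 kcal/mol.

At the saddle point C8-N6 measures 1.84 Å (bond order 0.50) and C8-O2 measures 1.71 Å (bond order 0.56).

On the mean the two forming and breaking bonds have come 46% of their way at the saddle point; the 111 steps of its class computed alike show a median of 46%, eight of ten between 45% and 47%: this step lies at that median.

These steps split at their median reaction energy, -18.7 kcal/mol: the more downhill half has its saddle points at a median of 46%, the other half at 46%: within a point of each other: in this class the two halves do not part; this step is of the less downhill half.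

Three classes, computed alike and ordered by their median reaction energies, each with that median and, behind it, the median of how far the bonds have come at its saddle points: a Diels-Alder reaction with an alkyne as the dienophile, 78 steps: -54.9 kcal/mol, 29%; this step's class, 111 steps: -18.7 kcal/mol, 46%; a [2,3]-sigmatropic rearrangement of a propargylic sulfenate to an allenyl sulfoxide, 34 steps: +4.2 kcal/mol, 50%.

On a next step of this step's class allow for one point to either side of the class's median: eight of ten or more of its steps lie within that. At the more reliable ωB97M-V/def2-TZVP the median reaction energy for the [2,3]-sigmatropic rearrangement of a propargylic sulfenate to an allenyl sulfoxide would be about -4 kcal/mol in place of +4.2 kcal/mol, so over half of the steps counted for it are downhill, not uphill.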